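In `[NH:9]=[CH2:5].NN[NH:3][C:8](N)=O>>NN[NH:3][CH2:5][NH:9][C:8](N)=O`, the bonds to be made are C5-N3 and N9-C8, and the bond to be broken is N3-C8. A class means here the same pattern of bonds that form, break or change their order, between the same elements; its members are steps of two public data sets, computed anew. One partner is methanimine, `[CH2:5]=[NH:9]`, whose only heavy atoms are the methylene carbon C5 and N9, joined by a double bond; N9 carries one hydrogen. The other partner, `NN[NH:3][C:8](N)=O`, is a urea unit with a chain of nitrogen atoms on one side. Its carbonyl carbon C8 bears the oxygen, an amino group and N3. N3 carries one hydrogen and is bonded to a second nitrogen, which carries one hydrogen and ends in a terminal amino group. Neither partner has a formal charge, and neither contains a ring as drawn. The four reacting atoms come two from each partner: C5 and N9 from methanimine, N3 and C8 from the urea unit. The oxygen and the amino group on C8 stay in place, and so does the nitrogen tail on N3. The two hydrogens on C5 and the hydrogens on N3 and N9 likewise stay where they are drawn, so no hydrogen changes its atom in this step. C5-N9 drops to a single bond. At the saddle point the reacting atoms form a ring of four atoms, with N3, C5, N9 and C8 as its members. The product is one open chain: the methylene carbon C5 now links N3 and N9, and C8 now bears N9 in place of N3. Gas phase, electronic energies, barriers from the separated molecules; the geometries come from B3LYP-D3(BJ)/def2-SVP. The barrier of this step: 41.2 kcal/mol at M06-2X/def2-TZVP; 40.9 kcal/mol at ωB97M-V/def2-TZVP; the move, -0.3 kcal/mol. The class's own record, 106 steps computed alike: a median move of -0.8 kcal/mol, eight of ten from -1.7 kcal/mol to 0.0 kcal/mol: this step lies inside that span. Add the class's median to a barrier at M06-2X/def2-TZVP: in eight of ten or more of these steps the sum lay within 0.9 kcal/mol of the barrier at ωB97M-V/def2-TZVP; on a next step of the class allow for as much. On this step itself 41.2 kcal/mol with the median added gives 40.4 kcal/mol, 0.5 kcal/mol from the 40.9 kcal/mol at ωB97M-V/def2-TZVP: within that allowance; taken as it is, the barrier at M06-2X/def2-TZVP misses that at ωB97M-V/def2-TZVP by 0.3 kcal/mol; this step is itself among the 106 steps counted.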